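`COc1ccc([C:2]2=[CH:8][C:7](=O)[C@H:6]2C#N)cc1`

Read the four-membered ring around its edge. C2 carries an aryl group, a benzene ring with a methoxy group para to the point of attachment. C8 carries one hydrogen and is joined to C2 by the ring's double bond. C7 is the ketone carbon, with its oxygen. C6 carries one hydrogen and a cyano group, and is joined by single bonds to C7 and to C2. The cyano group therefore stands on the carbon next to the ketone, and the aryl group stands on the alkene carbon bonded to that same C6. C6 is also the one stereocentre of the molecule as drawn.

The reaction as drawn is `COc1ccc([C:2]2=[CH:8][C:7](=O)[C@H:6]2C#N)cc1>>COc1ccc(/[C:2]([CH:8]=[C:7]=O)=[CH:6]\C#N)cc1`.

As drawn, from left to right, this step is an electrocyclic ring opening of a cyclobutenone to a vinylketene.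

Reactant and product are isomers: one molecule goes in, one comes out, and no atom is gained or lost. C7-C6 breaks, and with that single bond gone the ring is open. C7 keeps its oxygen, and C7-C8 rises to a double bond, which gives the ketene end of the chain. C2-C6 rises to a double bond, and C8-C2 drops to a single bond. C6 now bears its hydrogen and the cyano group on an alkene carbon, and its stereocentre is gone. As drawn, the cyano group and the aryl group stand cis across C2-C6. The hydrogens on C6 and C8 stay on their carbons, and the aryl and cyano groups stay on theirs.

B3LYP-D3(BJ)/def2-SVP, gas phase, for energies, geometries and harmonic frequencies alike; in this class one molecule passes through the saddle point, and both barriers count from the minimum at the reactant end of the path. Added here is the change in zero-point energy, the energy that a molecule's vibrations keep even at absolute zero. This reaction's barrier: 17.5 kcal/mol in electronic energy, 16.0 kcal/mol with zero-point energy; the correction is -1.5 kcal/mol. 96 reactions of the class are counted: their median correction is -1.6 kcal/mol, and four of five run from -1.8 kcal/mol to -1.4 kcal/mol. Among these reactions a correction of -1.6 kcal/mol brought the electronic barrier to the one with zero-point energy, within a margin of 0.2 kcal/mol, in at least four cases in five. For this reaction the median correction gives 15.9 kcal/mol, the computed barrier 16.0 kcal/mol: a gap of 0.1 kcal/mol, inside the margin.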